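Notes to self, reading the drawing: `[OH:7][C@@H](C)Cc1cn([C@H]2[C@H](O)[C@@H](O)[C@H]([C@@H](CO)O2)O)nn1.c1[n+:5](ccc(N(C)C)c1)[C:9](C)=O.[O-:3]C(=O)C>>c1(cn([C@H]2[C@H](O)[C@@H](O)[C@@H](O)[C@H](O2)CO)nn1)C[C@@H]([O:7][C:9](=O)C)C.O=C(C)[OH:3].CN(C)c1cc[n:5]cc1`. On the left stand three species. The substrate has a six-membered ring with one ring oxygen, and that ring is joined through a nitrogen to a five-membered ring with three nitrogens. A methylene group links the carbon of this second ring to the carbon that bears a methyl group and the hydroxyl group O7-H7. The acetyl dimethylaminopyridinium has the acetyl carbon C9 bonded to the ring nitrogen N5, which bears the positive charge, and the dimethylamino group stands opposite N5 on that ring. The acetate carries its negative charge on O3. On the right, O7 is bonded to C9, the former H7 sits on O3, and N5 is a neutral ring nitrogen. Read off the drawing, O7-C9 and H7-O3 form, while C9-N5 and O7-H7 break.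

The change drawn is an acyl transfer from an acyl pyridinium ion to an alcohol, with a carboxylate taking the proton.

The forecaster saw the structures, the changing bonds, the method and the questions, but no number. The forecaster pictured a tight ion pair in the gas phase, with acetate sitting against the hydroxyl group and beside the positively charged acetyl dimethylaminopyridinium. It reasoned that strong Coulomb attraction would stabilise the reactants. The forecaster reasoned that O7 would bind C9 while acetate took H7, with the two events coupled. The forecaster expected the forming O7-C9 bond to be long compared with a normal single bond. The forecaster thought acetate the more basic partner once O7 carried positive character, so H7 should lie nearer O3 than O7. It judged that the attraction within the ion pair would partly persist at the saddle point. The cost was thought to lie mainly in distorting the acyl group and breaking the carbonyl pi bond, and the proton transfer should partly offset it. The forecaster inferred a barrier from these costs.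

A neural network potential named OrbMol v2 yielded the structures and energies. The potential approximates ωB97M-V with def2-TZVPD. Each electronic energy includes a correction from a small network taught on similar steps at the potential's target DFT level. Values are gas-phase electronic energy, measured from the starting minimum; in that minimum the molecules form a single complex. The overall energy balance of the step is a 0.8 kcal/mol reaction energy between the minima at either end, with the products together as one complex. The climb itself comes out as a barrier of 17.0 kcal/mol. The blind guess of 12.0 kcal/mol for the barrier came out 5.0 kcal/mol too low. A single arrangement and conformer of the partners was followed, and a lower one is not ruled out.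

Now the geometry, beginning with the bonds that break. The computed structures have C9-N5 measuring 1.45 Å at the reactant end of the path and C9-N5 at 1.58 Å in the transition state. For the hydroxyl group they have O7-H7 of length 0.98 Å at the path's reactant end and O7-H7 at 1.25 Å at the saddle.

The Wiberg bond orders were computed with GFN2-xTB. The forming bonds carry a bond order of 0.49 for O7-C9 at the saddle point and a bond order of 0.47 for H7-O3. The breaking bonds carry a bond order of 0.74 for C9-N5 and a bond order of 0.36 for O7-H7.

Take the new bond to the acetyl carbon. The optimised structures show O7-C9 measuring 1.38 Å at the end of the path and O7-C9 at 1.76 Å at the saddle. The guess of 1.75 Å for O7-C9 was 0.01 Å too short.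

Last, the proton on acetate. Here the computation returns H7-O3 at 0.99 Å at the product end and H7-O3 at 1.17 Å at the saddle. The guess of 1.08 Å for H7-O3 came out 0.09 Å too short. The electronic energies hold no zero-point energy, and a hydrogen moves in this step. The drawing leaves out a hydrogen bond from a hydroxyl hydrogen that stays on its atom to an oxygen (two bonds from O3), present at all three points. At the end of this path the pyridine has left the carbon; a shallow tetrahedral adduct on the way is not ruled out at the reference level.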